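`C[C:5](=[CH2:2])[O:4][CH2:9]/[CH:7]=[CH:8]/C(F)(F)F`

Notes to self: one group separates these two structures, the substituent on C8, trifluoromethyl in `[CH2:2]=[C:5](C)[O:4][CH2:9]/[CH:7]=[CH:8]/C(F)(F)F` and chloro in `[CH2:2]=[C:5](C)[O:4][CH2:9]/[CH:7]=[CH:8]/Cl`. Everything else in the chain is shared, and nothing on C2 or C9 differs.

Walk along the labelled reaction of the trifluoromethyl member, `C[C:5](=[CH2:2])[O:4][CH2:9]/[CH:7]=[CH:8]/C(F)(F)F>>C[C:5]([CH2:2][C@@H:8](C(F)(F)F)[CH:7]=[CH2:9])=[O:4]`. C2 is the methylene end attached to C5, C5 carries O4, O4 is joined to C9, and C9 leads through C7 to C8. The chloro member, `C[C:5](=[CH2:2])[O:4][CH2:9]/[CH:7]=[CH:8]/Cl>>C[C:5]([CH2:2][C@H:8](Cl)[CH:7]=[CH2:9])=[O:4]`, has the same atoms doing the same job. C2-C8 forms and O4-C9 breaks. C5-O4 rises to a double bond, C9-C7 rises to a double bond, and C2-C5 and C7-C8 each drop to a single bond. The varied group therefore sits right on an atom that gains a bond: C8 starts with its double bond to C7 and ends bonded to C2, C7, hydrogen and the group.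

Two questions to keep in view. How far does the swap on C8 move the barrier, and in which direction? And which of the reacting bonds differs between the two saddle points?

A convention for every energy below: unless something else is named, an energy here is an electronic energy at ωB97M-V/def2-TZVP on geometries from B3LYP-D3(BJ)/def2-SVP in the gas phase, and a barrier is counted from the reactant at its lowest located minimum. On the first question, in the calculation, from the chloro member to the trifluoromethyl member the barrier in electronic energy above the reactant at its lowest located minimum at ωB97M-V/def2-TZVP//B3LYP-D3(BJ)/def2-SVP in the gas phase goes down by 1.3 kcal/mol, from 33.8 kcal/mol to 32.5 kcal/mol.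

Now the transition states, one bond at a time. For any talk of bond progress, the bond orders are of Wiberg's kind, in the IAO basis, at B3LYP-D3(BJ)/def2-SVP. In each member the reacting atoms form a ring of six atoms, a chair. C8 carries the varied group, and C2-C8 is the new bond at that atom. How long is it in each member, and how far has it come? The trifluoromethyl saddle point has lengths of 2.31 Å for C2-C8 and 1.87 Å for O4-C9 at the transition state of the trifluoromethyl member, and the chloro saddle point has lengths of 2.31 Å for C2-C8 and 1.91 Å for O4-C9 at the transition state of the chloro member. The two members are about the same in the C2-C8 distance, the mean share of their change in bond order that the two forming and breaking bonds have made and the synchronicity, all at the transition state.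

The breaking bond, O4-C9, stands two bonds away from C8, by way of C7. Side by side, O4-C9 at the transition state of the chloro member, 1.91 Å, is longer than that bond at the transition state of the trifluoromethyl member, 1.87 Å. Within the chloro member, which of the two bonds has come further? At the transition state of the chloro member, O4-C9 is further along than C2-C8. And where on the path do the saddle points sit? The computed structures place them like this: the transition state is central in both members.

Where does the step end? Each product holds a ketone at C5, a double bond C9-C7, and the varied group still on C8. For the two ends of the step, the reaction energy in electronic energy between the separate, relaxed molecules of the two sides at ωB97M-V/def2-TZVP//B3LYP-D3(BJ)/def2-SVP in the gas phase for the trifluoromethyl member, -21.9 kcal/mol, is lower than that for the chloro member, -20.1 kcal/mol.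

A final look at the barriers, on the method of the geometries: the barrier in electronic energy above the reactant at its lowest located minimum at B3LYP-D3(BJ)/def2-SVP in the gas phase for the trifluoromethyl member, 26.5 kcal/mol, is lower than that for the chloro member, 28.5 kcal/mol.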